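`CC[C:2](C(=O)OC)=[CH2:6].C[C:1](=[O:9])[O:7][OH:8]`

Which groups sit at the carbons of the double bond? C2 bears an ethyl group and a methyl ester group, whose carbonyl carbon is joined directly to C2. C6, at the other end, is a methylene with two hydrogens and no other substituent: `CC[C:2](C(=O)OC)=[CH2:6]`.

What meets this alkene? The partner is peracetic acid, `C[C:1](=[O:9])[O:7][OH:8]`. Its C1 carries a methyl group, is doubly bonded to O9 and singly bonded to O7. O7 is joined to O8, and O8 bears H8.

The step as drawn is `CC[C:2](C(=O)OC)=[CH2:6].C[C:1](=[O:9])[O:7][OH:8]>>CC[C@@:2]1(C(=O)OC)[CH2:6][O:8]1.C[C:1]([OH:9])=[O:7]`. The step drawn here, read from left to right, is an epoxidation of an alkene by a peracid (the Prilezhaev reaction).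

Which oxygen reaches the alkene? It is O8, the outer oxygen of the peroxy chain, the one bearing H8. C6-O8 forms and C2-O8 forms, and C6-C2 drops to a single bond. No bond of the ethyl group or the ester group changes.

What happens in the peracid? O8-O7 breaks and O8-H8 breaks. H8 does not stay on the oxygen that is transferred: H8-O9 forms, so the hydrogen ends up on the former carbonyl oxygen of the same molecule. C1-O9 drops to a single bond, and O7-C1 rises to a double bond.

What is new in the products? One product is an epoxide, a three-membered ring of two carbons and one oxygen: `CC[C@@]1(C(=O)OC)CO1`. The other is acetic acid, `C[C:1](=[O:7])[OH:9]`, with O7 now its carbonyl oxygen and O9 its hydroxyl oxygen.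

The geometries come from B3LYP-D3(BJ)/def2-SVP; the barriers, electronic energies in the gas phase, count from the separated molecules. This step's barrier is 11.6 kcal/mol at B3LYP-D3(BJ)/def2-SVP and 24.4 kcal/mol at ωB97M-V/def2-TZVP: it moves by +12.8 kcal/mol. That move has a median of +12.4 kcal/mol in its class (149 steps computed alike) and runs from +10.9 kcal/mol to +13.4 kcal/mol in eight of ten: this step lies inside that span. What to allow for on a next step of this class computed alike: 1.5 kcal/mol around the barrier at B3LYP-D3(BJ)/def2-SVP with the class's median added, as in eight of ten or more of these steps. For this step the sum is 24.0 kcal/mol and the barrier at ωB97M-V/def2-TZVP 24.4 kcal/mol: 0.4 kcal/mol apart, within the allowance.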